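`Br/[CH:3]=[CH:6]/[CH:2]=[CH2:9].COC(=O)[C:5](CO)=[CH2:8]>>COC(=O)[C@@:5]1(CO)[CH2:9][CH:2]=[CH:6][C@@H:3](Br)[CH2:8]1`

`Br/[CH:3]=[CH:6]/[CH:2]=[CH2:9].COC(=O)[C:5](F)=[CH2:8]>>COC(=O)[C@@:5]1(F)[CH2:9][CH:2]=[CH:6][C@@H:3](Br)[CH2:8]1`

The two reactions drawn here belong to one class: read from left to right, each is a Diels-Alder reaction.

Same in both: the diene is a bromobutadiene, a four-carbon chain running C9, C2, C6, C3, with double bonds at C9-C2 and C6-C3 and the bromine on C3. The dienophile has its double bond at C5-C8; C8 is a bare methylene end, and C5 carries a methoxycarbonyl group. Two bonds form, C9-C5 and C3-C8, so the diene's two end carbons each get tied to one dienophile carbon. No bond breaks. C9-C2 drops to a single bond, C6-C3 drops to a single bond, C5-C8 drops to a single bond, and C2-C6 rises to a double bond.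

One group differs, the second substituent on C5. The hydroxymethyl member has a methylene carbon bearing a hydroxyl there; the fluoro member has a fluorine atom bound straight to C5. Either way, the varied group sits directly on a reacting atom, one that gains a new bond.

Each product is a six-membered carbocycle, ring order C5, C9, C2, C6, C3, C8. Bromine is still on C3, and C8 is a ring methylene between C3 and C5. C5 is now a quaternary ring carbon holding the methoxycarbonyl group and the varied group.

A gap is called only where it is larger than 1.0 kcal/mol; every barrier below is an electronic energy in the gas phase; the zero of both barriers is the separated molecules; both levels are asked on one set of geometries, optimised at B3LYP-D3(BJ)/def2-SVP.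

At B3LYP-D3(BJ)/def2-SVP the calculation gives 10.3 kcal/mol for the hydroxymethyl member and 12.1 kcal/mol for the fluoro member, a gap of 1.8 kcal/mol with the hydroxymethyl member as the lower.

The hydroxymethyl member's barrier stands at 16.0 kcal/mol and the fluoro member's at 16.3 kcal/mol at B3LYP-D3(BJ)/def2-TZVP; with 0.3 kcal/mol between the two, the barriers are too close to call.

The change from B3LYP-D3(BJ)/def2-SVP to B3LYP-D3(BJ)/def2-TZVP moves the hydroxymethyl member's barrier by +5.7 kcal/mol and the fluoro member's by +4.2 kcal/mol; the gap between the two, counted as the fluoro member's barrier less the hydroxymethyl member's, changes from +1.8 kcal/mol to +0.3 kcal/mol, by 1.5 kcal/mol.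

Across 3,505 counted pairs of 3,749 reactions in this class, 4.1 kcal/mol is the median size of a barrier's move and 0.3 kcal/mol that of a gap's; eight of ten gaps move by 0.7 kcal/mol or less; the order that is called at B3LYP-D3(BJ)/def2-SVP, in 2,051 pairs, stands at B3LYP-D3(BJ)/def2-TZVP in 1,809, is turned round in 2 and is too close to call in 240; the count holds this pair too.

Turning to a further pair of the class, what the gap is at B3LYP-D3(BJ)/def2-SVP serves as the estimate at B3LYP-D3(BJ)/def2-TZVP, and 0.7 kcal/mol is what eight of ten keep within; a single barrier is another matter: its median move, 4.1 kcal/mol, is at least twice the gap's, 0.3 kcal/mol; these numbers are on the change of level alone, not on how true either level is.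

Here the gap moves by 1.5 kcal/mol and so lies beyond the 0.7 kcal/mol that eight of ten keep; the hydroxymethyl member has the lower barrier at B3LYP-D3(BJ)/def2-SVP; at B3LYP-D3(BJ)/def2-TZVP the two are too close to call.

How often such an estimate holds was counted on some computed cases of the class; for further cases it may hold less often.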